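The 3-fluorophenyl member is drawn as `C[C:9](=[O:6])[N:1](c1cccc(F)c1)[SiH3:8]>>C/[C:9]([O:6][SiH3:8])=[N:1]\c1cccc(F)c1`, and the tert-butyl member as `CC(C)(C)[N:1]([C:9](C)=[O:6])[SiH3:8]>>CC(C)(C)/[N:1]=[C:9](\C)[O:6][SiH3:8]`. The two reactions shown share their class: either one, taken from left to right as drawn, is a 1,3-shift of a silyl group from nitrogen to oxygen.

The single change between the two members is the group on N1: a 3-fluorophenyl ring in the 3-fluorophenyl member, a tert-butyl group in the tert-butyl member. On the left-hand side of each reaction stands an amide in which N1 carries that group, the silyl group through Si8, and the acetyl carbon C9, which is bonded to O6. On the right-hand side stands an isomer with the silyl group on oxygen. The bond changes are the same in both members. The Si8-O6 bond is new on the right-hand side, and the Si8-N1 bond is gone. N1-C9 rises to a double bond, and C9-O6 drops to a single bond. On both sides the changed group stands directly on N1, an atom whose bonds change. Its attaching atom is a ring carbon in the 3-fluorophenyl member and a quaternary carbon in the tert-butyl member, and that carbon is bonded to none of C9, O6 or Si8. The fluorine atom lies further off, meta to the ring carbon on N1.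

What is compared throughout is the electronic reaction energy at B3LYP-D3(BJ)/def2-SVP; the same structures, those optimised in the gas phase, are used in both media; two reaction energies within 1.0 kcal/mol of each other are too close to call; otherwise the more negative one is named as the lower; right-hand side less left-hand side, taken between the reactant and the product, each at its lowest located minimum: that is either member's reaction energy. In the gas phase the 3-fluorophenyl member shows a reaction energy of 2.4 kcal/mol, the tert-butyl member one of -0.1 kcal/mol: the tert-butyl member is lower in reaction energy by 2.5 kcal/mol. In a conductor-like polarizable continuum model of toluene, 3.5 kcal/mol is computed as the reaction energy of the 3-fluorophenyl member, 1.2 kcal/mol as that of the tert-butyl member; the tert-butyl member's reaction energy is the lower of the two, by 2.3 kcal/mol. On paper, the tert-butyl member's reaction forwards and the 3-fluorophenyl member's backwards add up to an exchange, whose energy is the tert-butyl member's reaction energy less the 3-fluorophenyl member's. From the gas phase to the conductor-like model of toluene, +1.1 kcal/mol is the shift of the 3-fluorophenyl member's reaction energy and +1.3 kcal/mol that of the tert-butyl member's: the difference goes from -2.5 kcal/mol to -2.3 kcal/mol, a change of 0.2 kcal/mol. Within the class (216 counted pairs from 160 reactions), a pair's difference changes by a median of 0.2 kcal/mol, against 1.1 kcal/mol for a reaction energy alone, both as sizes; in eight pairs out of ten the change is 0.3 kcal/mol or less; a lower member can be named in the gas phase in 95 pairs: in the conductor-like model of toluene the same member is lower in 88, the other in none, and the call is too close in 7; this pair was itself counted. On a further pair from this class, take the difference as it stands in the gas phase and use that value in the conductor-like model of toluene: eight pairs out of ten stay within 0.3 kcal/mol; the lower member stays the lower in 88 of 95 pairs that can be ranked; one reaction energy alone shifts by 1.1 kcal/mol in the median, at least double the 0.2 kcal/mol of a difference; the counts compare one setting with the other and give no verdict on the continuum model. In this pair the difference changes by 0.2 kcal/mol, within the rule's 0.3 kcal/mol; the ranking is the same both times: the tert-butyl member lies lower in the gas phase and in the conductor-like model of toluene.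

How often such an estimate holds was counted on some computed cases of the class; for further cases it may hold less often.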